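`CO[c:3]1o[cH:8][cH:6][cH:4]1.NC(=O)[CH:7]=[CH2:1]`

Six atoms make up the ring in which the bonds change: C3, C4, C6 and C8 of `CO[c:3]1[cH:4][cH:6][cH:8]o1`, and C7 and C1 of `[CH2:1]=[CH:7]C(N)=O`. What can be read from the drawings alone? C3 carries the methoxy group and is bonded to the ring oxygen; C8 is the other carbon on that oxygen. C7 carries the amide group, and C1 is the methylene end of the alkene. On every path C4-C6 rises to a double bond, while C3-C4, C6-C8 and C7-C1 drop to single bonds. What the drawings leave open is which end of the alkene meets which end of the ring.

There are two pairings. On the ortho paths C3-C7 and C8-C1 form, as in `CO[c:3]1o[cH:8][cH:6][cH:4]1.NC(=O)[CH:7]=[CH2:1]>>CO[C@:3]12O[C@H:8]([CH:6]=[CH:4]1)[CH2:1][C@@H:7]2C(N)=O`. On the meta paths C3-C1 and C8-C7 form, as in `CO[c:3]1o[cH:8][cH:6][cH:4]1.NC(=O)[CH:7]=[CH2:1]>>CO[C@@:3]12O[C@@H:8]([CH:6]=[CH:4]1)[C@H:7](C(N)=O)[CH2:1]2`. Each pairing goes by two names, endo and exo, with the same bonds changing under both. The endo ortho path ends in `CO[C@]12C=C[C@H](C[C@@H]1C(N)=O)O2`, the exo ortho path in `CO[C@@]12C=C[C@@H](C[C@@H]1C(N)=O)O2`, the exo meta path in `CO[C@]12C=C[C@H](O1)[C@H](C(N)=O)C2` and the endo meta path in `CO[C@]12C=C[C@H](O1)[C@@H](C(N)=O)C2`. A sceptic wants three things settled, one at a time. How far have the new bonds come at each transition state? How high is each barrier? Can the four paths be told apart at all?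

Any talk of progress needs a measure. By bond order is meant the Wiberg bond order in the IAO basis, at B3LYP-D3(BJ)/def2-SVP.

Start with the ortho pairing, on its endo path. C3-C7 stands at 24% of its change in bond order at the transition state of the endo ortho path, and C8-C1 stands at 57% of its change in bond order. On average the two forming bonds stand at 40% of their change in bond order. Is the exo partner any different? C3-C7 stands at 19% of its change in bond order at the transition state of the exo ortho path, and C8-C1 stands at 60% of its change in bond order. On average the two forming bonds stand at 39% of their change in bond order.

The meta pairing makes the other two bonds, and the same question applies. C3-C1 stands at 49% of its change in bond order at the transition state of the exo meta path, and C8-C7 stands at 41% of its change in bond order. On average the two forming bonds stand at 45% of their change in bond order. On the endo path of this pairing, C3-C1 stands at 48% of its change in bond order at the transition state of the endo meta path, and C8-C7 stands at 40% of its change in bond order. On average the two forming bonds stand at 44% of their change in bond order.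

Now for the heights, and they need a stated convention: unless something else is named, an energy here is an electronic energy at ωB97M-V/def2-TZVP on geometries from B3LYP-D3(BJ)/def2-SVP in the gas phase, and a barrier is counted from the separated molecules. Across the four paths the calculation places the barriers in rising order of the barrier in electronic energy above the separated molecules at ωB97M-V/def2-TZVP//B3LYP-D3(BJ)/def2-SVP in the gas phase: the endo ortho path, 15.5 kcal/mol, and the exo ortho path, 15.8 kcal/mol, about the same; the exo meta path, 17.7 kcal/mol, and the endo meta path, 18.0 kcal/mol, about the same. Can the two ortho paths be separated? The barrier in electronic energy above the separated molecules at ωB97M-V/def2-TZVP//B3LYP-D3(BJ)/def2-SVP in the gas phase of the endo ortho path and that of the exo ortho path lie 0.3 kcal/mol apart, which counts as about the same. For the verdict on that pair, the endo ortho path and the exo ortho path lie too close to name a winner. And what lies between the pairings? The barrier in electronic energy above the separated molecules at ωB97M-V/def2-TZVP//B3LYP-D3(BJ)/def2-SVP in the gas phase of the endo ortho path lies 2.2 kcal/mol below that of the exo meta path. On the endo side, the barrier in electronic energy above the separated molecules at ωB97M-V/def2-TZVP//B3LYP-D3(BJ)/def2-SVP in the gas phase of the endo meta path lies 2.5 kcal/mol above that of the endo ortho path. The series as a whole spans a range of 2.5 kcal/mol between the lowest and the highest value of the barrier in electronic energy above the separated molecules at ωB97M-V/def2-TZVP//B3LYP-D3(BJ)/def2-SVP in the gas phase in the series.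

A sceptic also asks for a second set of heights. The endo ortho path has a barrier on the endo ortho path of 11.1 kcal/mol in electronic energy above the separated molecules at B3LYP-D3(BJ)/def2-SVP in the gas phase. The exo ortho path has a barrier on the exo ortho path of 10.3 kcal/mol in electronic energy above the separated molecules at B3LYP-D3(BJ)/def2-SVP in the gas phase. The exo meta path has a barrier on the exo meta path of 14.0 kcal/mol in electronic energy above the separated molecules at B3LYP-D3(BJ)/def2-SVP in the gas phase. The endo meta path has a barrier on the endo meta path of 14.3 kcal/mol in electronic energy above the separated molecules at B3LYP-D3(BJ)/def2-SVP in the gas phase.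

What sets the transition states apart in their make-up? One measure is how evenly the two bonds form, and the calculation ranks the paths in rising order of the synchronicity at the transition state: the exo ortho path, 0.49; the endo ortho path, 0.59; the endo meta path, 0.91, and the exo meta path, 0.91, about the same. Which bond has come further on the ortho paths? C8-C1 is further along than C3-C7 at the transition state of the endo ortho path, and at the transition state of the exo ortho path, C8-C1 is further along than C3-C7. Where along the way does each transition state stand? The transition state of the exo ortho path is early, while the transition state of the endo ortho path is central. In the meta pairing, the transition state of the exo meta path is central, and the transition state of the endo meta path is central.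

One question remains, and it concerns the two sides of each reaction. The four products are ranked in rising order of the reaction energy in electronic energy between the separate, relaxed molecules of the two sides at ωB97M-V/def2-TZVP//B3LYP-D3(BJ)/def2-SVP in the gas phase: the endo ortho path, -20.9 kcal/mol; the exo ortho path, -19.4 kcal/mol; the endo meta path, -18.3 kcal/mol; the exo meta path, -16.5 kcal/mol. Does the reaction energy go along with the barrier here?

Among the four paths, in every pair that differs in both, the lower barrier in electronic energy above the separated molecules at ωB97M-V/def2-TZVP//B3LYP-D3(BJ)/def2-SVP in the gas phase goes with the lower reaction energy between the separate, relaxed molecules of the two sides.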